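`CO[C:4]([CH2:8][CH2:3][C:7](F)=[CH2:9])=[CH2:6]`

Notes on this one, starting from the drawing. A methoxy group sits on C4 and a fluorine sits on C7, the two inner alkene carbons. C6 and C9 are the bare methylene ends of those alkenes, and C8 and C3 are the two methylene carbons of the bridge between C4 and C7. The step as drawn: `CO[C:4]([CH2:8][CH2:3][C:7](F)=[CH2:9])=[CH2:6]>>CO[C:4](=[CH2:8])[CH2:6][CH2:9][C:7](F)=[CH2:3]`. C9-C6 forms and C3-C8 breaks. C7-C3 and C8-C4 each rise to a double bond, while C9-C7 and C4-C6 each drop to a single bond. The step drawn here, read from left to right, is a Cope rearrangement. The molecules on the two sides of this step are the same, though atoms have changed places: the step is degenerate. The reacting atoms form a ring of six atoms at the transition state, and its shape is a boat.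

What to expect from the structures alone? The forecaster pictured partial radical character at C4 and C7 at the saddle point. It reasoned that lone-pair donors like the methoxy group and the fluorine would stabilize such centres. It judged that neither group sat on a terminal carbon, so their main effect should be a lowering of the barrier against the unsubstituted parent. The forecaster argued that the boat would pay for eclipsing along the forming and breaking bonds. It expected a barrier below that of an unsubstituted boat shift but above that of the chair. The forecaster reasoned that the product had the connectivity of the reactant, so the reaction should neither release nor cost energy.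

Now the height of the climb. What follows is electronic energy at ωB97M-V/def2-TZVP on geometries from B3LYP-D3(BJ)/def2-SVP in the gas phase, with each barrier counted from the reactant at its lowest located minimum, wherever nothing else is named. The calculation puts the saddle point at a barrier of 49.8 kcal/mol at ωB97M-V/def2-TZVP//B3LYP-D3(BJ)/def2-SVP in the gas phase, in electronic energy, above the reactant at its lowest located minimum. The blind forecast of 37.0 kcal/mol for the barrier in electronic energy above the reactant at its lowest located minimum at ωB97M-V/def2-TZVP//B3LYP-D3(BJ)/def2-SVP in the gas phase was 12.8 kcal/mol too low.

On to the other kinds of energy, beginning from that electronic number. With zero-point energy the count stands at a barrier of 48.3 kcal/mol at ωB97M-V/def2-TZVP//B3LYP-D3(BJ)/def2-SVP in the gas phase, in electronic energy with zero-point energy, above the reactant at its lowest located minimum. The enthalpy of activation is the enthalpy difference between the saddle point and the reactant, which puts thermal motion and the pressure-volume term on top of the zero-point energy. Here that comes to a barrier of 47.8 kcal/mol at ωB97M-V/def2-TZVP//B3LYP-D3(BJ)/def2-SVP in the gas phase, in enthalpy, above the reactant at its lowest located minimum. Next comes a barrier of 49.9 kcal/mol at ωB97M-V/def2-TZVP//B3LYP-D3(BJ)/def2-SVP in the gas phase, in free energy (harmonic, 1 atm), above the reactant at its lowest located minimum. Handling the low modes after Grimme gives a barrier of 49.0 kcal/mol at ωB97M-V/def2-TZVP//B3LYP-D3(BJ)/def2-SVP in the gas phase, in free energy (low modes after Grimme, 1 atm), above the reactant at its lowest located minimum. Changing the standard state leaves a barrier of 49.9 kcal/mol at ωB97M-V/def2-TZVP//B3LYP-D3(BJ)/def2-SVP in the gas phase, in free energy (harmonic, 1 M), above the reactant at its lowest located minimum. The low-mode version there comes to a barrier of 49.0 kcal/mol at ωB97M-V/def2-TZVP//B3LYP-D3(BJ)/def2-SVP in the gas phase, in free energy (low modes after Grimme, 1 M), above the reactant at its lowest located minimum.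

Then the starting point of the count. The minimum at the reactant end of the path is a zero of its own, and from it the calculation has a barrier of 43.9 kcal/mol at ωB97M-V/def2-TZVP//B3LYP-D3(BJ)/def2-SVP in the gas phase, in electronic energy, above the minimum at the reactant end of the path.

Last, where the step leads. The path ends show a -4.8 kcal/mol reaction energy at ωB97M-V/def2-TZVP//B3LYP-D3(BJ)/def2-SVP in the gas phase, in electronic energy, between the minima at the two ends of the path. The geometry level has a -4.3 kcal/mol reaction energy at B3LYP-D3(BJ)/def2-SVP in the gas phase, in electronic energy, between the minima at the two ends of the path. The two molecules give a 0.0 kcal/mol reaction energy at ωB97M-V/def2-TZVP//B3LYP-D3(BJ)/def2-SVP in the gas phase, in electronic energy, between the reactant and the product, each at its lowest located minimum. The blind forecast of 0.0 kcal/mol for the reaction energy in electronic energy between the reactant and the product, each at its lowest located minimum at ωB97M-V/def2-TZVP//B3LYP-D3(BJ)/def2-SVP in the gas phase was exactly right, which counts as a hit.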